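`COC(=O)C[N:6]=[N+:9]=[N-:5].FC(F)C[C:7]#[CH:3]`

Study notes, azide and alkyne. Two bonds have to be made, N6-C3 and N5-C7, and no atom leaves either molecule. The whole step as drawn: `COC(=O)C[N:6]=[N+:9]=[N-:5].FC(F)C[C:7]#[CH:3]>>COC(=O)C[n:6]1[n:9][n:5][c:7](CC(F)F)[cH:3]1`.

Azide side: `COC(=O)C[N:6]=[N+:9]=[N-:5]`. N6 is the nitrogen on the methylene, and that methylene is joined to the carbonyl carbon of the methyl ester group. N9 is the central nitrogen and carries the formal plus charge; N5 is the terminal nitrogen and carries the formal minus charge. Alkyne side: `FC(F)C[C:7]#[CH:3]`. C3 is the terminal carbon and has its hydrogen; C7 is the internal carbon, joined to a methylene that leads on to a carbon with two fluorines. C3-C7 is drawn as a triple bond.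

The step drawn here, read from left to right, is a 1,3-dipolar cycloaddition of an azide to an alkyne.

The product is `COC(=O)C[n:6]1[n:9][n:5][c:7](CC(F)F)[cH:3]1`. Read around its ring: N6, N9, N5, C7, C3 and back to N6, five atoms. N6 keeps the methylene with the ester group, C7 keeps the fluorinated chain, and C3 keeps its hydrogen. N6-N9, N9-N5 and C3-C7 are ring bonds there.

Bookkeeping for later me: unless the sentence names something else, read every energy as electronic energy at B3LYP-D3(BJ)/def2-SVP in the gas phase and every barrier as measured from the complex of the two partners. Also, the bond orders are of Wiberg's kind, in the IAO basis.

Now along the path. Where does the transition state lie? The transition state lies at 30% of the stretch of the path in which the bonds change. The atoms to look at are N6, C3, N5 and C7, and in the calculation at 30% of the stretch of the path in which the bonds change, the electronic energy at B3LYP-D3(BJ)/def2-SVP in the gas phase is 21.3 kcal/mol above the complex of the two partners, with N6-C3 at 2.17 Å (bond order 0.29), N5-C7 at 2.21 Å (0.28).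

How high is the barrier for forming N6-C3 and N5-C7? The calculation has a 21.3 kcal/mol barrier at B3LYP-D3(BJ)/def2-SVP in the gas phase, in electronic energy, above the complex of the two partners. Beside it stands a 24.2 kcal/mol barrier at ωB97M-V/def2-TZVP//B3LYP-D3(BJ)/def2-SVP in the gas phase, in electronic energy, above the complex of the two partners.

Which of N6-C3 and N5-C7 has come further at the transition state? At the transition state, N6-C3 and N5-C7 are about equally far along. And how far are N6-C3 and N5-C7 at that point? At the transition state the two forming bonds stand, on average, at 22% of their change in bond order; under 40% counts as early and over 60% as late, so it is early; the per cent of the stretch measures something else, the place on the way.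

Do N6-C3 and N5-C7 change together or one after the other? Along the path N6-C3 and N5-C7 change together. Along the path the bonds change in one stage. For each bond on its own, N6-C3 has made half of its change by 54% of the stretch of the path in which the bonds change, and N5-C7 has made half of its change by 55% of that stretch.

Back to N6, C3, N5 and C7: on the computed path, at 98% of the stretch of the path in which the bonds change, the electronic energy at B3LYP-D3(BJ)/def2-SVP in the gas phase is 53.2 kcal/mol below the complex of the two partners, with N6-C3 at 1.44 Å (bond order 1.18), N5-C7 at 1.40 Å (1.25).

At 98% of that stretch the path is not yet at its end: the energy there lies 15.6 kcal/mol above the minimum at the product end of the path. The step has a reaction energy of -68.8 kcal/mol at B3LYP-D3(BJ)/def2-SVP in the gas phase, in electronic energy, between the minima at the two ends of the path.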